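Start with what sits where on the page. The alkene is `O=C[C:2](Cl)=[CH2:8]`: C2 carries both the chlorine and the formyl group, and C8, the other end of the double bond, is a methylene end with nothing on it but hydrogens. The other partner is the parent nitrile oxide, `[CH:7]#[N+:9][O-:1]`, a chain running from C7, which bears one hydrogen, through N9 to O1, with a formal plus on N9 and a formal minus on O1.

Two ends meet two ends, and there are two ways to line them up. Both routes use the same atoms and make two new bonds, and both give a five-membered ring. What differs is which end of the alkene meets which end of the nitrile oxide. On the substituted carbon at oxygen path the reaction reads `[CH:7]#[N+:9][O-:1].O=C[C:2](Cl)=[CH2:8]>>O=C[C@@:2]1(Cl)[O:1][N:9]=[CH:7][CH2:8]1`. Here C7-C8 forms and O1-C2 forms, giving `O=C[C@:2]1(Cl)[CH2:8][CH:7]=[N:9][O:1]1`. That product puts the chlorine and the formyl group on a ring carbon bonded to O1, with the methylene C8 between C2 and C7. On the substituted carbon at carbon path the reaction reads `[CH:7]#[N+:9][O-:1].O=C[C:2](Cl)=[CH2:8]>>O=C[C@:2]1(Cl)[CH:7]=[N:9][O:1][CH2:8]1`. Here C7-C2 forms and O1-C8 forms, giving `O=C[C@:2]1(Cl)[CH:7]=[N:9][O:1][CH2:8]1`. This product has the same two groups on a ring carbon bonded to C7, with the methylene C8 between C2 and O1. On both routes the double bond C2-C8 drops to a single bond, and the triple bond C7-N9 drops to a double bond.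

The forecaster reasoned that the formyl group and the chlorine would pull charge out of the double bond. It reasoned that the empty orbital of the alkene would be concentrated on C8 and, mistakenly, that the filled orbital of the nitrile oxide would be largest on C7, when that orbital is in fact largest on the oxygen. On that mistaken premise, matching the large lobes should join C7 to C8 and O1 to C2. The forecaster argued that the slender oxygen end would tolerate approach to C2 with its two groups more readily than the carbon end. The forecaster expected that the substituted carbon at oxygen path would have the lower barrier, and it guessed a figure for the gap.

The level is ωB97M-V/def2-TZVP//B3LYP-D3(BJ)/def2-SVP in the gas phase and the energies are given in electronic energy, unless something else is named; a barrier is counted from the separated molecules. On the barriers themselves, the blind forecast that the substituted carbon at oxygen path would have the lower barrier holds: the barrier in electronic energy above the separated molecules at ωB97M-V/def2-TZVP//B3LYP-D3(BJ)/def2-SVP in the gas phase on the substituted carbon at carbon path, 15.1 kcal/mol, is higher than that on the substituted carbon at oxygen path, 11.6 kcal/mol. The blind forecast of 2.5 kcal/mol for the gap by which the substituted carbon at oxygen path would lie below the other, both barriers taken in electronic energy above the separated molecules at ωB97M-V/def2-TZVP//B3LYP-D3(BJ)/def2-SVP in the gas phase, came out 1.0 kcal/mol too small, which counts as a hit.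

What do the two saddle points look like? The bond orders are of Wiberg's kind, in the IAO basis, at B3LYP-D3(BJ)/def2-SVP. Take the route with O1 going onto C2. Its saddle point shows C7-C8 at 2.12 Å and O1-C2 at 2.56 Å at the transition state of the substituted carbon at oxygen path. C7-C8 has covered 34% of the way to its product bond order, and O1-C2 has covered 14% of the way to its product bond order.

Now the route with C7 going onto C2, where the two ends of the alkene have swapped partners. Its saddle point shows C7-C2 at 2.22 Å and O1-C8 at 2.15 Å at the transition state of the substituted carbon at carbon path. C7-C2 has covered 29% of the way to its product bond order, and O1-C8 has covered 32% of the way to its product bond order.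

With both saddle points in view, the barrier in electronic energy above the separated molecules at ωB97M-V/def2-TZVP//B3LYP-D3(BJ)/def2-SVP in the gas phase of the substituted carbon at carbon path lies 3.5 kcal/mol above that of the substituted carbon at oxygen path. The substituted carbon at oxygen path is favoured over the substituted carbon at carbon path, of the paths computed.

How do the two new bonds share the work at each saddle point? C7-C8 is further along than O1-C2 at the transition state of the substituted carbon at oxygen path, while O1-C8 and C7-C2 are about equally far along at the transition state of the substituted carbon at carbon path. And where do the saddle points stand between the starting molecules and the ring? The transition state is early in both paths.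

Turning to the finished rings, the reaction energy in electronic energy between the separate, relaxed molecules of the two sides at ωB97M-V/def2-TZVP//B3LYP-D3(BJ)/def2-SVP in the gas phase on the substituted carbon at carbon path, -44.2 kcal/mol, is higher than that on the substituted carbon at oxygen path, -49.8 kcal/mol. For a second look at the two barriers, the barrier in electronic energy above the separated molecules at B3LYP-D3(BJ)/def2-SVP in the gas phase on the substituted carbon at carbon path, 11.4 kcal/mol, is higher than that on the substituted carbon at oxygen path, 5.9 kcal/mol.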